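`[CH2:4]=[N+:3]=[N-:1].C[C:9]1=[C:2](C)C(=O)OC1=O`

Look at the two carbons of the carbon-carbon double bond in the ring molecule, C9 and C2: each carries a methyl group, and each is bonded to a carbonyl carbon of a cyclic anhydride. Neither bears a hydrogen. The partner is diazomethane, a chain of three heavy atoms: a methylene end at C4, the formally positive N3 in the middle and the formally negative N1 at the other end. The reaction as drawn is `[CH2:4]=[N+:3]=[N-:1].C[C:9]1=[C:2](C)C(=O)OC1=O>>C[C@:9]12C(=O)OC(=O)[C@@:2]1(C)[N:1]=[N:3][CH2:4]2`. The step drawn here, read from left to right, is a 1,3-dipolar cycloaddition of a diazo compound to an alkene.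

What do you find when you match the labels across the arrow? Two bonds form. C4-C9 joins the methylene carbon to one alkene carbon, and N1-C2 joins the terminal nitrogen to the other alkene carbon. Which drawn bonds lose a bond? C4-N3 drops to a single bond, and C9-C2 drops to a single bond. And N3-N1? It is drawn as a double bond on both sides of the arrow, so the drawing by itself shows you no change there. The two carbonyl groups and the ring oxygen of the anhydride are drawn the same on both sides, and so are the two methyl groups.

What is new in the product? A five-membered ring of C9, C2, N1, N3 and C4, which shares the C9-C2 bond with the anhydride ring. C9 now bears the methylene carbon C4, and C2 now bears the nitrogen N1. Neither nitrogen carries a formal charge any more.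

Electronic energies in the gas phase, barriers from the separated molecules; both levels on geometries from B3LYP-D3(BJ)/def2-SVP. This step's barrier reads 17.9 kcal/mol at B3LYP/def2-SVP and 9.7 kcal/mol at B3LYP-D3(BJ)/def2-SVP, a move by -8.2 kcal/mol. Eight of ten of the 633 steps of its class computed alike show a move between -10.2 kcal/mol and -6.8 kcal/mol, with a median of -8.4 kcal/mol: this step lies inside that span. In eight of ten or more of these steps the class's median, added to the barrier at B3LYP/def2-SVP, gave the barrier at B3LYP-D3(BJ)/def2-SVP to within 1.8 kcal/mol: on a next step of the class computed alike allow for that much. For this step too the sum came within the allowance: 9.5 kcal/mol, 0.2 kcal/mol from its barrier at B3LYP-D3(BJ)/def2-SVP.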